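`C[Si](C)(C)C[C@H:7]1[CH:5]=[CH:2][CH2:9][N:8]=[N:6]1`

C7-N6 and C9-N8 are the two bonds that have to break in the reaction as drawn: `C[Si](C)(C)C[C@H:7]1[CH:5]=[CH:2][CH2:9][N:8]=[N:6]1>>C[Si](C)(C)C/[CH:7]=[CH:5]\[CH:2]=[CH2:9].[N:8]#[N:6]`. The step drawn here, read from left to right, is a retro-Diels-Alder loss of dinitrogen from a 3,6-dihydropyridazine to a diene.

Take the starting material around its ring. It is a six-membered ring of C7, C5, C2, C9, N8 and N6 in that order. It holds two double bonds, C5-C2 between the carbons and N8-N6 between the nitrogens, on opposite sides of the ring. The two ring carbons that carry nitrogen are C7 and C9, and each is also bonded to one carbon of the alkene: C7 to C5, C9 to C2. C9 is a plain methylene, with two hydrogens and no substituent. C7 is the one stereocentre in the molecule; it bears one hydrogen and a trimethylsilylmethyl group. C5 and C2 each bear one hydrogen.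

C7-N6 and C9-N8 break, and the ring is gone. N8-N6 becomes the triple bond of dinitrogen, which leaves carrying neither carbon. C7-C5 and C2-C9 each rise to a double bond, and C5-C2 drops to a single bond. That gives an open chain whose end C9 is a terminal methylene, while C7 keeps its hydrogen and its trimethylsilylmethyl group and is no longer a stereocentre. As drawn, that group and C2 stand on the same side of the C7-C5 double bond.

Geometries from B3LYP-D3(BJ)/def2-SVP; on them electronic energies in the gas phase, barriers from the reactant at its lowest located minimum. At B3LYP-D3(BJ)/def2-SVP this step's barrier is 12.5 kcal/mol, at B3LYP-D3(BJ)/def2-TZVP 9.9 kcal/mol: a move by -2.6 kcal/mol. For that change the class's median is -1.7 kcal/mol over 326 steps computed alike; eight of ten lie between -2.0 kcal/mol and -1.2 kcal/mol; this step lies under the lower end of that span. What to allow for on a next step of this class computed alike: 0.5 kcal/mol around the barrier at B3LYP-D3(BJ)/def2-SVP with the class's median added, as in eight of ten or more of these steps. For this step the sum is 10.8 kcal/mol and the barrier at B3LYP-D3(BJ)/def2-TZVP 9.9 kcal/mol: 0.9 kcal/mol apart, outside the allowance.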